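The forecaster had the step in front of it as drawn: `C[C:9]1(C)[S:8][CH:7]=[CH:1][CH:5]=[C:6]1c1ccc([N+](=O)[O-])cc1>>C[C:9](C)=[C:6](c1ccc([N+](=O)[O-])cc1)/[CH:5]=[CH:1]\[CH:7]=[S:8]`. It also knew the level, the medium and which bonds change, and it saw none of the calculation's numbers. Whatever it concluded had to come from the structures alone.

The reactant is a six-membered ring with one sulfur atom in it. Within that ring, S8 is bonded to C7 and to the saturated carbon C9, which carries two methyl groups. C7-C1 and C5-C6 are drawn as double bonds, and C6 carries a para-nitrophenyl group. On the right-hand side of the arrow the ring is open. S8-C9 breaks, S8-C7 rises to a double bond, C9-C6 rises to a double bond and C5-C1 rises to a double bond, while C6-C5 and C1-C7 drop to single bonds. All of these bonds lie in the ring of the reactant, and neither the methyl groups nor the aryl ring is drawn with a changed bond. As drawn, from left to right, this step is a six-electron ring opening of a 2H-thiopyran, in which the bond from sulfur to the saturated ring carbon breaks, to an open-chain thiocarbonyl compound with a cis middle double bond.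

How high is the barrier, what does the saddle point look like, and how far has the sulfur-carbon bond stretched there? The forecaster reasoned that a carbon-sulfur double bond would be weak beside the delocalization of the ring-closed form. It inferred that the open form should lie clearly uphill of the reactant. The forecaster concluded that an uphill opening should pass through a late transition state that looks more like the open form than the closed one. The forecaster pictured the conjugation of the developing triene as compensating only once the sulfur-carbon bond had stretched a long way. It thought that the long sulfur-carbon single bond would carry over into a long distance at the transition state. The forecaster judged that the uphill character and the stiff demands of the disrotatory twist should set the size of the barrier.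

The account from the calculation begins with the saddle point itself, which has a single imaginary frequency of 222i cm-1. Along the path the bonds change in one stage. How far has the breaking bond stretched by then? The optimised structures have S8-C9 at 1.86 Å at the reactant end of the path and S8-C9 at 2.66 Å at the transition state. On that distance, the forecast of 2.50 Å for S8-C9 was 0.16 Å too short.

The bonding comes next, and here bond orders are Wiberg bond orders in the IAO basis and charges are IAO charges, at B3LYP-D3(BJ)/def2-SVP. The computed saddle point shows S8-C9 with a bond order of 0.27 at the transition state. Alongside it stand S8-C7 with a bond order of 1.57, C9-C6 with a bond order of 1.44 and C5-C1 with a bond order of 1.47. With them stand C6-C5 with a bond order of 1.31 and C1-C7 with a bond order of 1.35. S8-C9 has covered 74% of the way to its product bond order. The blind forecast that the transition state would be late holds: this is a late transition state.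

Charges at the two ends of the breaking bond complete the description of the structure. The sulfur end has S8 with a charge of 0.17 e at the reactant end of the path and S8 with a charge of -0.06 e at the transition state. The carbon end has C9 with a charge of -0.01 e at the reactant end of the path and C9 with a charge of 0.12 e at the transition state.

That leaves the energies. Here the level is ωB97M-V/def2-TZVP//B3LYP-D3(BJ)/def2-SVP in the gas phase and the energies are given in electronic energy, unless something else is named; a barrier is counted from the reactant at its lowest located minimum. The ring opening carries a reaction energy of 19.2 kcal/mol in electronic energy between the separate, relaxed molecules of the two sides at ωB97M-V/def2-TZVP//B3LYP-D3(BJ)/def2-SVP in the gas phase. Going from the gas phase to the SMD (solvation model based on density) continuum model of acetonitrile at B3LYP-D3(BJ)/def2-SVP, in electronic energy, moves the barrier, counted from the reactant at its lowest located minimum, by 0.4 kcal/mol, which counts as about the same. Going from the gas phase to the SMD (solvation model based on density) continuum model of toluene at B3LYP-D3(BJ)/def2-SVP, in electronic energy, moves the barrier, counted from the reactant at its lowest located minimum, by 0.4 kcal/mol, which counts as about the same. How high is the climb across the methods? Keeping the structures of the saddle point and of the minima on both sides as B3LYP-D3(BJ)/def2-SVP gave them, the barrier in electronic energy above the reactant at its lowest located minimum in the gas phase is 23.8 kcal/mol at B3LYP-D3(BJ)/def2-SVP, 22.8 kcal/mol at B3LYP/6-31G(d), 29.6 kcal/mol at M06-2X/6-311+G(d,p), 30.6 kcal/mol at M06-2X/def2-TZVP and 31.6 kcal/mol at ωB97M-V/def2-TZVP. The blind forecast of 32.0 kcal/mol for the barrier in electronic energy above the reactant at its lowest located minimum at ωB97M-V/def2-TZVP//B3LYP-D3(BJ)/def2-SVP in the gas phase was 0.4 kcal/mol too high, which counts as a hit.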